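A small ring with an ethyl group next to it: the forecaster thought at once of a ring opening coupled to an alkyl shift. Let me set the structures down before I retell that.

The reactant is `[H]/N=[C:1]1\[N:8](C)[C:3]1(C)[CH2:2]C`. I see a ring of three atoms: C1, N8 and C3. C1 carries a double bond to an outside nitrogen. N8 carries a methyl group. C3 carries a methyl group and the ethyl group, whose attached carbon is C2. The product is `[H]/N=[C:1](\[C:3](C)=[N:8]\C)[CH2:2]C`. It is an open chain. I compare the two pictures. C1-N8 breaks. C2-C3 breaks. C2-C1 forms. C3-N8 rises to a double bond. The reacting atoms C1, C2, C3 and N8 make a ring of four atoms at the saddle point. Good. That is the bookkeeping.

Now the forecast. The forecaster reasoned that opening the small ring and gaining two conjugated carbon-nitrogen double bonds would both push the step forward. It expected the product to lie below the reactant. The forecaster pictured the ethyl group as a bridging alkyl, with C2 expected to be partly bonded to both C1 and C3 at the saddle point. It reasoned that the outside nitrogen on C1 could steady C1 as the bond to N8 stretched. It thought that the lone pair on N8 would turn into the new double bond to C3. The forecaster judged a primary alkyl to be an unremarkable migrating group, so it expected a barrier of the size it associated with an alkyl shift in a small ring. For the geometry it expected C1-N8 to be stretched but not gone, and it expected C2-C3 to be elongated to a like degree. The forecaster weighed the expected energy release against the difficulty of moving an alkyl group, and it guessed a central transition state.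

I move on. Now the calculation, geometry before energy.

The saddle point shows lengths of 1.96 Å for C2-C3 and 2.35 Å for C1-N8 and 2.21 Å for C2-C1 at the transition state.

I want bond orders next. A word on terms: by bond order is meant the Wiberg bond order in the IAO basis, by charge the IAO charge, at B3LYP-D3(BJ)/def2-SVP on the data set's geometries. The calculation gives a C2-C3 bond order of 0.44 at the transition state and a C1-N8 bond order of 0.19. For the new bond it gives a C2-C1 bond order of 0.32, and for the ring bond that remains it gives a C3-N8 bond order of 1.43.

How far has each bond come? On the two breaking bonds: C2-C3 has made 55% of its change in bond order, and C1-N8 has made 84% of its change in bond order. On the forming bond: C2-C1 has made 32% of its change in bond order. Over all three: on average the three forming and breaking bonds stand at 57% of their change in bond order.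

Where does the charge sit? The calculation gives a charge of -0.50 e on N8 and a charge of 0.22 e on C1.

Now I need energies. The convention: the level is B3LYP-D3/TZVP in the gas phase and the energies are given in electronic energy, unless something else is named; a barrier is counted from the reactant as the data set optimised it on its own. The RGD1 data set reports no path followed from this saddle point at a DFT level; it assigned the saddle point to this reaction with a trained classifier; the energies, at B3LYP-D3/TZVP, are the set's own, and the bond orders and charges are ours, at B3LYP-D3(BJ)/def2-SVP on the set's geometries. The data set lists this step in the opposite direction: the side told here as the reactant is the one that it lists as the product, and the barrier told here is counted from the data set's own energies of the saddle point and of that side.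

How high is the climb? The calculation gives a barrier in electronic energy at B3LYP-D3/TZVP in the gas phase (above the reactant as the data set optimised it on its own) that comes to 66.6 kcal/mol. Between the two sides it gives a reaction energy of -23.8 kcal/mol in electronic energy at B3LYP-D3/TZVP in the gas phase (between the molecules of the two sides, each as the data set optimised it on its own). For the way back it gives a reverse barrier of 90.4 kcal/mol in electronic energy at B3LYP-D3/TZVP in the gas phase (above the product as the data set optimised it on its own).

Now the verdicts, one item each. On the ethyl bond to C3: the blind forecast of 1.95 Å for C2-C3 at the transition state was 0.01 Å too short, which counts as a hit. On the ring bond: the forecast of 2.05 Å for C1-N8 was 0.30 Å too short. On the look of the saddle point: the blind forecast that the transition state would be central holds: this is a central transition state. On the barrier: the blind forecast of 30.0 kcal/mol for the barrier in electronic energy at B3LYP-D3/TZVP in the gas phase (above the reactant as the data set optimised it on its own) was 36.6 kcal/mol too low.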